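How far has each of the two new bonds come at the transition state of the step below, and how high is the barrier to reach it?

The step as drawn is `N#CC[C:3]#[N+:2][S-:8].c1csc([CH:6]=[O:4])c1>>N#CC[C:3]1=[N:2][S:8][C@H:6](c2cccs2)[O:4]1`. As drawn, from left to right, this step is a 1,3-dipolar cycloaddition of a nitrile sulfide to a carbonyl group. Partner A is `N#CC[C:3]#[N+:2][S-:8]`, which bears N2, C3 and S8, and partner B is `[O:4]=[CH:6]c1cccs1`, which bears O4 and C6.

Start with the structures. In partner A, C3 carries a methylene group that bears the cyano group, and C3 is joined by a triple bond to N2. N2 carries a formal positive charge and is bonded to S8, which carries a formal negative charge. In partner B, C6 carries one hydrogen and the thiophene ring, and a double bond joins it to O4. Two bonds form: C3-O4 and S8-C6. O4-C6 drops to a single bond, and C3-N2 is drawn as a double bond on the right. The product holds a five-membered ring, and the cyano group and the thiophene ring stand outside it as substituents.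

That leaves four questions. How far has each new bond progressed at the saddle point? Does one of them run ahead of the other? Which partner gives electrons? What does it cost to bend each partner into shape?

Take the geometry next. By bond order is meant the Wiberg bond order in the IAO basis, by charge the IAO charge, at B3LYP-D3(BJ)/def2-SVP. The saddle point has lengths of 1.89 Å for C3-O4 and 2.73 Å for S8-C6 at the transition state. The closed ring has a C3-O4 distance of 1.36 Å at the product end of the path and an S8-C6 distance of 1.90 Å. In bond order, C3-O4 stands at 33% of its change in bond order at the transition state, and S8-C6 stands at 30% of its change in bond order. At the transition state, C3-O4 and S8-C6 are about equally far along, with a synchronicity of 0.95 at the transition state. The two old bonds stand at a C3-N2 bond order of 2.20 at the transition state and an O4-C6 bond order of 1.48. The transition state is early, and the path runs in one stage.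

Now the direction of electron flow. Which pairing of frontier orbitals has the narrower gap? The gap from the HOMO of partner B to the LUMO of partner A at B3LYP-D3(BJ)/def2-SVP, 5.9 eV, is larger than the gap from the HOMO of partner A to the LUMO of partner B at B3LYP-D3(BJ)/def2-SVP, 4.3 eV. The charges on the two carbon atoms can be set beside this. On partner A, C3 shows a charge of 0.11 e on C3 at the reactant end of the path and a charge of 0.22 e on C3 at the transition state. On partner B, C6 shows a charge of 0.25 e on C6 at the reactant end of the path and a charge of 0.18 e on C6 at the transition state.

The energies come last. Unless something else is named, an energy here is a free energy (harmonic, 1 atm) at ωB97M-V/def2-TZVP on geometries from B3LYP-D3(BJ)/def2-SVP in the gas phase, and a barrier is counted from the separated molecules. For the cost of reaching the geometry of the saddle point, the electronic distortion energy of partner B at B3LYP-D3(BJ)/def2-SVP in the gas phase, 4.5 kcal/mol, is smaller than that of partner A, 17.6 kcal/mol. Set against this cost is an electronic interaction energy of -23.4 kcal/mol between the two distorted partners at the transition state at B3LYP-D3(BJ)/def2-SVP in the gas phase.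

How high is the barrier? The calculation gives a barrier in free energy (harmonic, 1 atm) above the separated molecules at ωB97M-V/def2-TZVP//B3LYP-D3(BJ)/def2-SVP in the gas phase that comes to 16.9 kcal/mol. Where does the step end? It ends at the ring, with a reaction energy of -26.3 kcal/mol in free energy (harmonic, 1 atm) between the separate, relaxed molecules of the two sides at ωB97M-V/def2-TZVP//B3LYP-D3(BJ)/def2-SVP in the gas phase.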